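Take the bonds that have to be made and broken in `c1cc(/[CH:3]=[CH:4]\[CH2:5][N:9]=[N+:7]=[N-:2])ccn1>>c1cc([C@@H:3]([N:2]=[N+:7]=[N-:9])[CH:4]=[CH2:5])ccn1`: N2-C3 forms and N9-C5 breaks. The step drawn here, read from left to right, is a [3,3]-sigmatropic shift of an allylic azide (Winstein rearrangement). What is the reactant? It is an azide on a three-carbon chain: C5 is a methylene carbon bonded to N9, C4 and C3 are joined by a double bond drawn cis, and C3 stands on the carbon of a pyridine ring opposite the ring nitrogen. Which nitrogen ends up on carbon? Look along the azide: N9 is the nitrogen on carbon in the reactant, N7 the central one and N2 the terminal one. In the product you find N2 bonded to C3, and N9 is the terminal nitrogen. And the carbon chain? C5-C4 rises to a double bond, and C4-C3 drops to a single bond. What does the product look like? C4 and C5 form a vinyl group with C5 as its methylene end. C3 carries one hydrogen, N2, C4 and the pyridine ring: four different partners, drawn with one configuration at this new stereocentre.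

Barriers are told in electronic energy, at B3LYP-D3(BJ)/def2-SVP; barriers are heights above the reactant at its lowest located minimum; the structures are the gas-phase ones throughout, and a solvent model is laid on them in single-point calculations. This step's barrier is 26.8 kcal/mol in the gas phase and 26.2 kcal/mol in a conductor-like polarizable continuum model of toluene: a change of -0.6 kcal/mol. In the class as counted, 140 steps, eight of ten shifts lie from -1.4 kcal/mol to -0.4 kcal/mol, around a median of -0.9 kcal/mol; this step belongs to those counted and lies within that span. Turning to a further step of this class, the class's rule gives that step's barrier in the conductor-like model of toluene as the one in the gas phase less 0.9 kcal/mol, in most cases within 0.5 kcal/mol, the farthest that the span runs from its median; such a margin leaves the continuum model's own error aside; at 0.5 kcal/mol the margin is over half of the median's 0.9 kcal/mol: the rule says which way the barrier shifts rather than how far. For the step at hand, 26.8 kcal/mol less 0.9 kcal/mol gives 25.9 kcal/mol, beside 26.2 kcal/mol computed in the conductor-like model of toluene, a distance of 0.3 kcal/mol, inside the margin; had nothing been taken off, 0.6 kcal/mol would lie between the two.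

How often such an estimate holds was counted on some computed cases of the class; for further cases it may hold less often.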